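`N#CC[C:4]#[N+:1][S-:9].CC[CH:7]=[C:6](C)C>>CC[C@H:7]1[S:9][N:1]=[C:4](CC#N)[C:6]1(C)C`

`N#CC[C:4]#[N+:1][S-:9].C[C:6](C)=[CH:7]C=O>>C[C:6]1(C)[C:4](CC#N)=[N:1][S:9][C@H:7]1C=O`

As drawn, from left to right, either reaction is a 1,3-dipolar cycloaddition of a nitrile sulfide to an alkene.

One group separates these two drawings: the ethyl member has an ethyl group on C7, and the formyl member has a formyl group there. Both start from the same nitrile sulfide, a three-atom chain of C4, N1 and S9, drawn with the positive charge on N1 and the negative charge on S9. C4 carries a cyanomethyl group, and the cyano group at its end stays untouched. In either alkene, C6 holds two methyl groups and C7 holds one hydrogen beside the group that changes. Two bonds form in each reaction: C4-C6 joins the carbon end of the nitrile sulfide to the dimethyl end of the alkene, and S9-C7 joins the sulfur end to the other alkene carbon. C6-C7 drops to a single bond, and C4-N1, drawn triple in the nitrile sulfide, is drawn double in the product. No bond breaks completely. The changed group sits directly on C7, an atom that gains a bond. Each product is a five-membered ring of one sulfur, one nitrogen and three carbons, with the ethyl or formyl group kept as a side chain on the ring.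

Two barriers that lie 1.0 kcal/mol or less apart count as too close to call; the two barriers have the same kind of zero: the separated molecules; all barriers here come from one level, B3LYP-D3(BJ)/def2-SVP, in the gas phase; each structure is optimised at B3LYP-D3(BJ)/def2-SVP, and the harmonic frequencies are computed on it at the same level; a free energy here means 298.15 K and an ideal gas at 1 atm for every molecule; two freely moving molecules have become one body at the saddle point, which trades translation and rotation for vibration, and the free energy counts this trade where the electronic energy does not.

In electronic energy, the ethyl member has a barrier of 3.8 kcal/mol and the formyl member one of 2.6 kcal/mol: the two lie 1.2 kcal/mol apart, and the formyl member has the lower barrier.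

For the ethyl member the barrier in free energy is 18.3 kcal/mol, for the formyl member it is 17.6 kcal/mol; at 0.7 kcal/mol apart the two are too close to call.

From electronic energy to free energy the ethyl member's barrier moves by +14.5 kcal/mol and the formyl member's by +15.0 kcal/mol; with its sign, as the formyl member's barrier less the ethyl member's, the gap reads -1.2 kcal/mol and then -0.7 kcal/mol: a move of 0.5 kcal/mol.

For the 522 pairs counted in this class, which 364 reactions make up, by size, the median move is 13.0 kcal/mol for a barrier and 0.5 kcal/mol for a gap, and eight gaps of ten move by 1.0 kcal/mol or less; the order that is called in electronic energy, in 284 pairs, stands in free energy in 229, is turned round in 1 and is too close to call in 54; this pair is one of those counted.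

If a further pair of this class is in question, the gap in free energy is estimated as the gap in electronic energy, plus or minus 1.0 kcal/mol in eight cases of ten; the barriers themselves move at least twice as far: 13.0 kcal/mol in the median against 0.5 kcal/mol; the 1.0 kcal/mol comes from the spread of the gaps' moves and says nothing of the error of the harmonic treatment.

Worked on this pair: a move of 0.5 kcal/mol, within the allowance of 1.0 kcal/mol; the formyl member has the lower barrier in electronic energy; in free energy the two are too close to call.

How often such an estimate holds was counted on some computed cases of the class; for further cases it may hold less often.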